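Which bonds have to be made and broken in `C=C/[CH:6]=[N+:7](/C)[CH2-:8].FC(F)(F)[CH:2]=[CH2:4]>>C=C[C@@H:6]1[N:7](C)[CH2:8][CH2:4][C@H:2]1C(F)(F)F`? Two bonds form: C6-C2 and C8-C4. Nothing breaks outright, as you can see from the drawing. C6-N7 drops to a single bond, and C2-C4 drops to a single bond.

Now go through the left side atom by atom. What does the reactant with the charges look like? It has a chain of three atoms, C6, N7 and C8, with a formal positive charge on N7 and a formal negative charge on C8. C6 carries one hydrogen and a vinyl group, and a double bond joins it to N7. N7 also carries a methyl group. C8 is a methylene end, joined to N7 by a single bond.

And the other reactant? It is an alkene with two reacting carbons, C2 and C4. C2 bears one hydrogen and the trifluoromethyl group, and C4 is a methylene end.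

Which end goes where? The labels tell you: C6 bonds to C2, and C8 bonds to C4. The carbon with the vinyl group is therefore joined to the carbon with the trifluoromethyl group in the product, and the two methylene ends are joined to each other.

Walk around the product: N7, C8, C4, C2, C6 and back to N7. That is a saturated ring of five atoms with one nitrogen in it. The formal charges are gone, and N7 is a neutral tertiary amine nitrogen that keeps its methyl group. The vinyl group on C6 keeps its double bond, and the trifluoromethyl group stands on C2. C6 and C2 are both drawn as stereocentres.

What happens on the way there? Both bonds form in the same step, and at the transition state the reacting atoms form a ring of five atoms with an endo shape. How high is this step?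

No structure was relaxed in a solvent: each number there rests on single points at the gas-phase geometries and is set against the gas phase; energies are electronic, at B3LYP-D3(BJ)/def2-SVP, the barrier counted from the complex of the two partners; 0.5 kcal/mol or less counts as about the same. The calculation finds a barrier of 2.1 kcal/mol in the gas phase for this step. In the conductor-like model acetonitrile lowers the barrier by 0.6 kcal/mol and toluene lowers it by 0.3 kcal/mol: the second counts as about the same as in the gas phase. In SMD acetonitrile lowers the barrier by 0.5 kcal/mol and toluene lowers it by 0.2 kcal/mol: both count as about the same as in the gas phase. Which of the two continuum models is used, the conductor-like one or SMD, moves the barrier by no more than 0.5 kcal/mol for either solvent. The charges are IAO charges. The labelled atoms are C6, N7 and C8 of the three-atom chain and C2 and C4 of the alkene: C6-C2 and C8-C4 form, C6-N7 drops to a single bond, and C2-C4 drops to a single bond. Signs aside, the labelled atoms bear about as much charge at the transition state as at the reactant end of the path. Take 100 steps computed alike whose labelled atoms bear about as much charge, signs aside, at the transition state: acetonitrile in the conductor-like model lowers the barrier in 51 of them, leaves it about the same in 33 and raises it in 16; this step is among the 51 with the lower barrier; in SMD acetonitrile leaves this step's barrier about the same.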